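The step reads `[Pd+:1]<-1(<-[P:4](C(C)C)(CC[P:5]1(C(C)C)C(C)C)C(C)C)[CH2:3][CH2:6]c1ncnc2n(cnc12)[C@H](C(=C)CO)c1ccccc1>>[PdH+:1]<-1<-2(<-[CH2:3]=[CH:6]2c2ncnc3n([C@@H](c4ccccc4)C(=C)CO)cnc32)<-[P:5](CC[P:4]1(C(C)C)C(C)C)(C(C)C)C(C)C`. Start at the far end of the drawing, where a phenyl ring and a carbon bearing an alkene and an alcohol side chain meet on a shared carbon. That carbon sits on a ring nitrogen of the purine, and from there the fused rings lead across to the carbon that holds C6. C6 carries H6 and leads through C3 to Pd1. At the start Pd1 bears bis(diisopropylphosphino)ethane. The step is the loss of a beta hydrogen from a cationic palladium alkyl to the metal. An arrow in the drawing marks a ligand atom that lends electrons to the metal, and neighbouring carbons with arrows are held side-on as one unit. The origin of energies and geometries is the neural network potential OrbMol v2. The complex holds a single positive charge in all, and no counterion was included. In the drawing Pd1-H6 forms while C6-H6 breaks; C6 joins Pd1 as part of the bound alkene. The drawing omits it, but at the start H6 and C6 are already held by Pd1, an agostic contact. On Pd1, C3 lies opposite P5 at the start and the former H6 opposite P4 at the end, and no rearranged form was calculated.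

A blind forecast came first; it saw the structures, the kind of step and a remark on the starting form, and no number. The forecaster reasoned that the outset already stood far along the path, with a cationic metal in a tight chelate, short of strong donors, pulling the C6-H6 bond toward itself. That bond was already stretched and H6 sat near Pd1, so the forecaster judged that little reorganisation remained and that the top would be low. The finish looked unfavoured to the forecaster: H6 would sit opposite P4, a pairing that weakens both bonds, and the electron-poor purine made the alkene a weak donor, though overlap with the new double bond and some back-donation won part of that back. The forecaster therefore placed the finish modestly uphill, with the top only slightly above it and a small climb on the way back. A late top followed from this, with Pd1-H6 almost a full hydride bond and C6-H6 well stretched. The remote alcohol and phenyl groups were thought to matter little here.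

Now the calculation. OrbMol v2 approximates ωB97M-V/def2-TZVPD; a small network taught at this level on like steps corrected the electronic energies. The electronic energies hold no zero-point energy, and a hydrogen moves in this step. Gas-phase electronic energy is meant, counted from the first minimum. The step needs a climb of 4.1 kcal/mol to the saddle point. The barrier belongs to one starting conformer. For the barrier the forecast stood at 5.0 kcal/mol, 0.9 kcal/mol too high. The second minimum sits 1.2 kcal/mol above the first; the guess of 3.5 kcal/mol for the end minus the start proved 2.3 kcal/mol too high. Pd1-H6 is 1.59 Å at the top and 1.57 Å at the finish; the forecast of 1.61 Å for Pd1-H6 at the saddle point came out 0.02 Å too long. At the outset C6-H6 is 1.20 Å, at the top 1.66 Å; for C6-H6 at the saddle the forecast was 1.52 Å, 0.14 Å too short. Pd1-C6 is 2.32 Å at the outset and 2.26 Å at the top, and at the top Pd1-C3 measures 2.16 Å; it is 2.04 Å at the outset and 2.28 Å at the finish. C3-C6 moves from 1.50 Å at the outset to 1.41 Å at the top and to 1.36 Å at the finish. Pd1-P4 goes from 2.26 Å at the outset to 2.33 Å at the top and to 2.37 Å at the finish; Pd1-P5 moves from 2.35 Å through 2.29 Å at the top to 2.25 Å. In one direction, forward or back, the barrier lies near the method's error.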